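What sits at the reacting atoms as drawn: a hydroxyl group on a methyl carbon in one molecule, and in the other a two-carbon chain with an imine group on each carbon: `C[OH:2].[H]/N=[CH:8]\[CH:1]=N/[H]>>[H]/N=[CH:8]\[O:2]C.N=[CH2:1]`. A carbon-hydrogen bond forms, a carbon-oxygen bond forms, a carbon-carbon bond breaks and a hydrogen-oxygen bond breaks: this step and the other members of its class, steps that start from two molecules, taken from a public data set and computed anew, share this pattern of bonds. In the steps of one class the same bonds change and the same ones share an atom; the members have at most 10 non-hydrogen atoms.

The first molecule is methanol, with O2 carrying the methyl group and H2. The methyl group is the one substituent on O2. The second molecule is the diimine of glyoxal, whose two imine carbons, C1 and C8, are directly joined. Each of these carbons bears one hydrogen and a doubly bonded nitrogen, and each nitrogen bears one hydrogen of its own. The two halves of the diimine are alike as drawn, and only the labels tell them apart. C1-C8 breaks, which splits the diimine into two one-carbon fragments. O2-H2 breaks as well, and the two parts of the hydroxyl group end up on different carbons: H2-C1 forms at one, O2-C8 forms at the other. Each new bond joins an atom from methanol to a carbon from the diimine. At the saddle point the reacting atoms O2, H2, C1 and C8 form a ring of four atoms. C8 now bears the methoxy oxygen O2, in the imidate `[H]/N=[CH:8]\[O:2]C`, and C1 now bears the former H2 as its second hydrogen, in methanimine, `C=N`.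

The geometries come from B3LYP-D3(BJ)/def2-SVP; the barriers, electronic energies in the gas phase, count from the separated molecules. 76.5 kcal/mol at B3LYP/def2-SVP, 72.5 kcal/mol at B3LYP-D3(BJ)/def2-SVP: this step's barrier moves by -4.0 kcal/mol between the two. In its class, 69 steps computed alike, the same change comes to -4.2 kcal/mol in the median and to between -5.2 kcal/mol and -3.4 kcal/mol in eight of ten: this step lies inside that span. For a next step computed alike expect the barrier at B3LYP-D3(BJ)/def2-SVP within 1.0 kcal/mol of its barrier at B3LYP/def2-SVP plus the class's median: of the steps counted, eight of ten or more bear that out. With nothing added this step's barrier at B3LYP/def2-SVP lies 4.0 kcal/mol from the one at B3LYP-D3(BJ)/def2-SVP; the class's median brings it to 72.3 kcal/mol, which is 0.2 kcal/mol off: within the allowance. This step is one of the 69 steps counted.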